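`CO[C:9]1=[CH:7][C@H:5](OC(C)=O)[C:6]1=O`

A: Start with the ring atoms as drawn. C5 carries the acetoxy group and one hydrogen. C9 carries the methoxy group. C6 is the carbonyl carbon, and C7 carries one hydrogen.

B: So C5 and C9 both flank the carbonyl carbon, one saturated and bearing the acetoxy group, the other doubly bound and bearing the methoxy group?

A: Yes. The ring has four atoms, all carbon. The double bond of the ring lies between C9 and C7.

B: Write out the step for me.

A: As drawn it runs `CO[C:9]1=[CH:7][C@H:5](OC(C)=O)[C:6]1=O>>CO[C:9](/[CH:7]=[CH:5]\OC(C)=O)=[C:6]=O`.

B: What does the right-hand side look like, atom by atom?

A: It has no ring. C6 carries only its oxygen and C9, with a double bond to each. C5 carries the acetoxy group and one hydrogen and is doubly bound to C7. The methoxy group stays on C9.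

B: And the stereocentre at C5?

A: It stands in the reactant as drawn. In the product C5 is a doubly bound carbon, and no stereocentre remains.

B: Bond by bond, then.

A: C6-C5 breaks. C6-C9 rises to a double bond. C7-C5 rises to a double bond. C9-C7 drops to a single bond. As drawn, from left to right, this step is an electrocyclic ring opening of a cyclobutenone to a vinylketene.

B: Does the acetoxy group itself take part?

A: None of its bonds is among those that change, and neither is any bond of the methoxy group.

B: Then what can be reasoned from the structures alone, with no calculation in hand?

A: The forecaster reasoned that the acetoxy group would act as a lone-pair donor on the carbon whose bond breaks. It reasoned that partial positive character would develop at C5 in the transition state. That donor should stabilize this character, and the forecaster expected a barrier below that of an unsubstituted ring.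

B: And the position of the transition state?

A: The forecaster judged that the reaction would be almost thermoneutral. It expected a central transition state, since C6-C5 would have to stretch while the ring twists.

B: Any intermediate along the way?

A: The forecaster assumed that no intermediate would lie on the path, so it expected the bonds to change in one continuous stage.

B: Now the calculation. On what terms do we read it?

A: Energies are given in electronic energy at B3LYP-D3(BJ)/def2-SVP in the gas phase, unless something else is named, and a barrier is counted from the minimum at the reactant end of the path. The bond orders are of Wiberg's kind, in the IAO basis.

B: What is there to look at on the climb?

A: The bond that breaks, C6-C5, with the energy beside it. 51% into the stretch of the path in which the bonds change, the electronic energy at B3LYP-D3(BJ)/def2-SVP in the gas phase stands at 35.1 kcal/mol above the minimum at the reactant end of the path; C6-C5 is 2.11 Å long (bond order 0.50).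

B: Where does the transition state lie on that stretch?

A: The transition state comes at 65% of the stretch of the path in which the bonds change. The blind forecast that the transition state would be central does not hold: judged by how far the bond changes have come, the transition state is late.

B: How high is it?

A: The calculation gives a barrier in electronic energy above the minimum at the reactant end of the path at B3LYP-D3(BJ)/def2-SVP in the gas phase that comes to 37.4 kcal/mol. Beside it stands a barrier in electronic energy above the minimum at the reactant end of the path at ωB97M-V/def2-TZVP//B3LYP-D3(BJ)/def2-SVP in the gas phase that comes to 42.0 kcal/mol. The blind forecast of 24.0 kcal/mol for the barrier in electronic energy above the minimum at the reactant end of the path at B3LYP-D3(BJ)/def2-SVP in the gas phase was 13.4 kcal/mol too low.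

B: And the shape of the path?

A: The blind forecast that the path would run in one stage holds: along the path the bonds change in one stage.

B: What about C6-C5 beyond the saddle?

A: 97% into the stretch of the path in which the bonds change, the electronic energy at B3LYP-D3(BJ)/def2-SVP in the gas phase stands at 28.9 kcal/mol above the minimum at the reactant end of the path; C6-C5 is 2.51 Å long (bond order 0.12). The point at 97% of that stretch is not the path's end: its energy stands 22.1 kcal/mol above the minimum at the product end of the path. The calculation finds a reaction energy of 6.8 kcal/mol in electronic energy between the minima at the two ends of the path at B3LYP-D3(BJ)/def2-SVP in the gas phase. At this level the step is more uphill than the almost thermoneutral reaction that the forecaster expected.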